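In `COC/[C:9](C)=[S+:8]/[O-:5].COC(=O)[CH:4]=[CH2:7]>>COC[C@:9]1(C)[S:8][O:5][CH2:7][C@H:4]1C(=O)OC`, two bonds have to be made: C9-C4 and O5-C7. C9-C4 forms between the carbon that carries the methyl and methoxymethyl groups and the alkene carbon that carries the ester group. O5-C7 forms between the oxygen on sulfur and the methylene end of the alkene. Nothing is broken outright. C9-S8 drops to a single bond, and C4-C7 drops to a single bond. C9, S8, O5, C7 and C4 then make up the five-membered ring of the product, with sulfur bonded to oxygen inside the ring.

As drawn, from left to right, this step is a 1,3-dipolar cycloaddition of a sulfine (a thiocarbonyl oxide) to an alkene.

Anyone planning this step has three things to ask. How high is the barrier to bringing these two molecules together? How much energy comes out once the ring is closed? And how far do those figures differ from level to level?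

The saddle point and the minima on both sides were optimised at B3LYP-D3(BJ)/def2-SVP, and the other two levels are single points on those geometries. At the saddle point the reacting atoms form a ring of five atoms, in an exo shape, with the ester carbonyl group s-trans to the reacting C4-C7 double bond.

For the energies, unless something else is named, an energy here is an electronic energy at B3LYP-D3(BJ)/def2-SVP in the gas phase, and a barrier is counted from the separated molecules. The optimised structures give a barrier in electronic energy above the separated molecules at B3LYP-D3(BJ)/def2-SVP in the gas phase that comes to 8.5 kcal/mol. For the whole step there is a reaction energy in electronic energy between the separate, relaxed molecules of the two sides at B3LYP-D3(BJ)/def2-SVP in the gas phase that comes to -38.9 kcal/mol.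

On to the single points, taken one level at a time. The calculation next supplies a barrier in electronic energy above the separated molecules at M06-2X/6-311+G(d,p)//B3LYP-D3(BJ)/def2-SVP in the gas phase that comes to 13.6 kcal/mol. Its counterpart for the whole step is a reaction energy in electronic energy between the separate, relaxed molecules of the two sides at M06-2X/6-311+G(d,p)//B3LYP-D3(BJ)/def2-SVP in the gas phase that comes to -42.1 kcal/mol. Set against B3LYP-D3(BJ)/def2-SVP, M06-2X/6-311+G(d,p)//B3LYP-D3(BJ)/def2-SVP raises the barrier, counted from the separated molecules, by 5.1 kcal/mol, both in electronic energy in the gas phase.

The remaining single point brings a barrier in electronic energy above the separated molecules at ωB97X-D/def2-TZVP//B3LYP-D3(BJ)/def2-SVP in the gas phase that comes to 23.9 kcal/mol. The whole step there carries a reaction energy in electronic energy between the separate, relaxed molecules of the two sides at ωB97X-D/def2-TZVP//B3LYP-D3(BJ)/def2-SVP in the gas phase that comes to -26.6 kcal/mol. Set against B3LYP-D3(BJ)/def2-SVP, ωB97X-D/def2-TZVP//B3LYP-D3(BJ)/def2-SVP raises the barrier, counted from the separated molecules, by 15.4 kcal/mol, both in electronic energy in the gas phase.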